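Read off the drawing of `Brc1ccc([C@@H:4]2[CH2:2][C@H:11]3[CH:6]=[CH:8][C@@H:7]2[CH:3]=[CH:9]3)cc1>>Brc1ccc([CH:4]=[CH2:2])cc1.[cH:11]1[cH:6][cH:8][cH:7][cH:3][cH:9]1`, a para-bromophenyl group sits on C4, and C2 next to it is a methylene carbon.

The step drawn here, read from left to right, is a retro-Diels-Alder loss of an alkene from a bicyclooctadiene to an arene.

The reactant `Brc1ccc([C@@H:4]2[CH2:2][C@H:11]3[CH:6]=[CH:8][C@@H:7]2[CH:3]=[CH:9]3)cc1` has a six-membered carbon ring made of C11, C6, C8, C7, C3 and C9, with two double bonds in it, C6-C8 and C3-C9. Across that ring runs a two-carbon link, C2 and C4, which joins C11 on one side to C7 on the other. C11 and C7 each carry one hydrogen, C4 carries one hydrogen beside its aryl group, and C2 carries two hydrogens. C4, C11 and C7 are drawn as stereocentres in the reactant; the products hold none.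

The product side has two separate molecules: para-bromostyrene `[CH2:2]=[CH:4]c1ccc(Br)cc1` and benzene `[cH:11]1[cH:6][cH:8][cH:7][cH:3][cH:9]1`. Two bonds break, C11-C2 and C7-C4, and they are the two bonds that tie the link to the ring. No pair of atoms that was apart in the reactant becomes bonded on the product side. C4-C2, a single bond in the reactant, rises to a double bond, and it is the vinyl group of the styrene, with the aryl group on C4 and a methylene end at C2. In the ring, C11-C6, C11-C9, C8-C7 and C7-C3, drawn single in the reactant, gain double-bond character. C6-C8 and C3-C9 lose double-bond character, and all six ring bonds are drawn alike in benzene.

The class is one in which one molecule becomes two; both reaction energies are taken between the separate, relaxed molecules of the two sides, the reactant side's energy being taken off the product side's; the level is B3LYP-D3(BJ)/def2-SVP in the gas phase, for geometries and harmonic frequencies too; free energies are for ideal gases at 298.15 K, each species at 1 atm. This step's reaction energy is -8.7 kcal/mol in electronic energy and -24.8 kcal/mol in free energy: a correction of -16.1 kcal/mol. By itself the entropy term is -13.7 kcal/mol: each of the two products has translation and rotation of its own, where the one reactant had a single share; the remaining -2.4 kcal/mol of the correction comes from zero-point energy and thermal enthalpy. For the 8,144 computed steps of whatever class in which one molecule becomes two, the largest with 24 non-hydrogen atoms, the correction has a median of -15.1 kcal/mol, and four in five lie between -17.1 kcal/mol and -13.3 kcal/mol; a step of an unknown class can go by this: take 15.1 kcal/mol off its electronic reaction energy, give or take 2.0 kcal/mol. The margin is too narrow for some kinds of splitting, though, which take off about 18 kcal/mol. For the 149 steps counted in this class alone the correction has a median of -16.5 kcal/mol and spans -17.0 kcal/mol to -15.8 kcal/mol in four cases of five; this step lies inside that range. Knowing the class sharpens the estimate: take 16.5 kcal/mol off the electronic reaction energy of a further step to reach the one in free energy, margin 0.7 kcal/mol (how far that range reaches from its median); a margin here is on the correction alone, not on the reaction energy's own accuracy. Here the rule by the count of molecules yields -23.8 kcal/mol and the calculation -24.8 kcal/mol: a gap of 1.0 kcal/mol, inside that rule's margin of 2.0 kcal/mol. The class's rule yields -8.7 kcal/mol less 16.5 kcal/mol, that is -25.2 kcal/mol, and leaves 0.4 kcal/mol to the computed -24.8 kcal/mol: inside the class's margin of 0.7 kcal/mol; on this step the class's rule is the closer of the two.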